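Notes to self, starting at the reactant end, with both molecules still as drawn: `C/[C:7](CC#N)=[S+:5]\[O-:2].COC(=O)[CH:3]=[CH2:1]>>COC(=O)[C@H:3]1[C@@:7](C)(CC#N)[S:5][O:2][CH2:1]1`. The step drawn here, read from left to right, is a 1,3-dipolar cycloaddition of a sulfine (a thiocarbonyl oxide) to an alkene.

Left-hand molecule, the sulfine: C7 carries a methyl group and a cyanomethyl group and is double-bonded to S5. S5 bears the formal positive charge, and O2, attached to S5, bears the formal negative charge. Second molecule, the alkene: C1 is a methylene end, and C3 carries the ester group and one hydrogen.

On the right, the drawn product holds a five-membered ring of three carbons, one sulfur and one oxygen, with no formal charges left. Going round that ring: C3, C7, S5, O2, C1. The ester group and the cyano group appear unchanged. So the three-atom unit C7, S5, O2 spans the alkene, its carbon end going to C3 and its oxygen end going to C1.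

Two bonds form: C7-C3 and O2-C1. C7-S5 drops to a single bond, and C3-C1 drops to a single bond.

Conventions for everything below: unless something else is named, an energy here is an electronic energy at B3LYP-D3(BJ)/def2-SVP in the gas phase, and a barrier is counted from the complex of the two partners. Also, bond orders are Wiberg bond orders in the IAO basis.

The two atom pairs to watch are C7 with C3 and O2 with C1. How far apart do they stand? 3% into the stretch of the path in which the bonds change, the electronic energy at B3LYP-D3(BJ)/def2-SVP in the gas phase stands at 8.8 kcal/mol above the complex of the two partners; C7-C3 is 2.83 Å long (bond order 0.04), O2-C1 is 2.48 Å long (0.08).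

Where does the transition state lie? The transition state lies at 46% of the stretch of the path in which the bonds change. Judged by how far the bond changes have come, the transition state is early.

And how high is it? The calculation finds a barrier in electronic energy above the complex of the two partners at B3LYP-D3(BJ)/def2-SVP in the gas phase that comes to 18.5 kcal/mol. Right beside it stands a barrier in electronic energy above the complex of the two partners at ωB97M-V/def2-TZVP//B3LYP-D3(BJ)/def2-SVP in the gas phase that comes to 25.9 kcal/mol.

How many stages does the path run in? The path runs in one stage.

Back to C7-C3 and O2-C1, the two new bonds. What are their lengths and bond orders now? 98% into the stretch of the path in which the bonds change, the electronic energy at B3LYP-D3(BJ)/def2-SVP in the gas phase stands at 17.3 kcal/mol below the complex of the two partners; C7-C3 is 1.76 Å long (bond order 0.88), O2-C1 is 1.45 Å long (0.94). At 98% of that stretch the path is not yet at its end: the energy there lies 12.9 kcal/mol above the minimum at the product end of the path. The reaction as drawn carries a reaction energy of -30.2 kcal/mol in electronic energy between the minima at the two ends of the path at B3LYP-D3(BJ)/def2-SVP in the gas phase. Oxidised sulfur needs a larger basis than def2-SVP. This step's reaction energy is better taken from ωB97M-V/def2-TZVP, which on the same geometries gives -26.3 kcal/mol.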